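Start with the groups that sit on the reacting atoms in `Fc1ccc(/[CH:9]=[S+:3]/[O-:8])cc1.C[C:2]#[C:4]Br>>C[C:2]1=[C:4](Br)[C@H:9](c2ccc(F)cc2)[S:3][O:8]1`. The step drawn here, read from left to right, is a 1,3-dipolar cycloaddition of a sulfine (a thiocarbonyl oxide) to an alkyne.

Take the sulfine, and look at its three reacting atoms in a row: C9, S3, O8. What sits on C9? A hydrogen and a para-fluorophenyl group, and a double bond joins C9 to S3. S3 carries the formal positive charge and O8 the formal negative charge, and S3 is the one neighbour of O8. Now turn to the alkyne. Its triple bond joins C2 and C4, and each of these carbons bears one substituent: a methyl group on C2, a bromine on C4. The two ends of the triple bond differ, so you have to ask which end bonds to which end of the sulfine. What does the drawing say? C9 bonds to the bromine-bearing C4, and O8 bonds to the methyl-bearing C2. Which bonds change? Two bonds form, C9-C4 and O8-C2. C9-S3 drops to a single bond. C4-C2, a triple bond in the alkyne, is a double bond in the product. At the saddle point, the reacting atoms form a ring of five atoms. The product has a new ring through C2, C4, C9, S3 and O8: C2 bears its methyl group and C4 its bromine on the new double bond, C9 bears its hydrogen and its para-fluorophenyl group as a drawn stereocentre, and S3 and O8 are drawn neutral.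

On geometries from B3LYP-D3(BJ)/def2-SVP throughout: electronic energies in the gas phase, with barriers from the separated molecules. This step's barrier reads 8.2 kcal/mol at B3LYP-D3(BJ)/def2-SVP and 17.6 kcal/mol at ωB97M-V/def2-TZVP, a move by +9.4 kcal/mol. In its class, 511 steps computed alike, the same change comes to +10.6 kcal/mol in the median and to between +9.5 kcal/mol and +11.7 kcal/mol in eight of ten: this step lies under the lower end of that span. For a next step of this class computed alike: add the class's median to the barrier at B3LYP-D3(BJ)/def2-SVP and allow for 1.1 kcal/mol: so near the sum came to the barrier at ωB97M-V/def2-TZVP in eight of ten or more of these steps. For this step the sum did not come within the allowance: 18.8 kcal/mol, 1.2 kcal/mol from its barrier at ωB97M-V/def2-TZVP.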